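The task is to trace the reaction of `N#Cc1cccc(N=[N+]=[N-])c1` with `C=CC(N)=O` along its path, naming the bonds that change, the place of the transition state and the height of the barrier.

With labels on the reacting atoms, the reaction is `N#Cc1cccc([N:5]=[N+:7]=[N-:1])c1.NC(=O)[CH:9]=[CH2:6]>>N#Cc1cccc([N:5]2[N:7]=[N:1][C@@H:9](C(N)=O)[CH2:6]2)c1`. The step drawn here, read from left to right, is a 1,3-dipolar cycloaddition of an azide to an alkene.

At the reactant end, the azide chain runs N5, N7, N1. N5 is bonded to the aromatic ring, which carries a cyano group meta to it. N7 bears the formal positive charge and N1 the formal negative charge, and N5-N7 and N7-N1 are both drawn as double bonds. In the second molecule, C6 and C9 are joined by a double bond. C9 bears the amide group and C6 is the methylene end. Neither N5-C6 nor N1-C9 exists here.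

The product shows what has to change. N5 is now bonded to C6 and N1 to C9: two new bonds form, and they close a five-membered ring of N5, N7, N1, C9 and C6. C6-C9 drops to a single bond, and N5-N7 drops to a single bond. The drawn product carries no formal charge.

Four atoms are the ones to read along the path: N5 and C6 for one new bond, N1 and C9 for the other. The level is B3LYP-D3(BJ)/def2-SVP in the gas phase and the energies are given in electronic energy, unless something else is named; a barrier is counted from the complex of the two partners. The charges are IAO charges and the bond orders are of Wiberg's kind, in the IAO basis.

4% into the stretch of the path in which the bonds change, the electronic energy at B3LYP-D3(BJ)/def2-SVP in the gas phase stands at 10.5 kcal/mol above the complex of the two partners; N5-C6 is 2.48 Å long (bond order 0.07), N1-C9 is 2.68 Å long (0.05).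

Where does the transition state lie? The transition state comes at 45% of the stretch of the path in which the bonds change.

N5, C6, N1 and C9 are again the atoms to read there. 45% into the stretch of the path in which the bonds change, the electronic energy at B3LYP-D3(BJ)/def2-SVP in the gas phase stands at 18.6 kcal/mol above the complex of the two partners; N5-C6 is 2.10 Å long (bond order 0.35), N1-C9 is 2.20 Å long (0.32). The point at 45% of that stretch is not the path's end: its energy stands 41.9 kcal/mol above the minimum at the product end of the path. The calculation gives a -23.3 kcal/mol reaction energy in electronic energy between the minima at the two ends of the path at B3LYP-D3(BJ)/def2-SVP in the gas phase.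

How high is the barrier of this step? The optimised path has an 18.6 kcal/mol barrier in electronic energy above the complex of the two partners at B3LYP-D3(BJ)/def2-SVP in the gas phase. Beside it stands a 22.0 kcal/mol barrier in electronic energy above the complex of the two partners at ωB97M-V/def2-TZVP//B3LYP-D3(BJ)/def2-SVP in the gas phase.

The shape of the transition state is s-cis: the carbonyl group on C9 has its oxygen on the same side of its bond to C9 as the double bond C6-C9. The reacting atoms form a ring of five atoms in it.

How far have the bond changes come at this transition state? Judged by how far the bond changes have come at the transition state, 34% on average (under 40% early, over 60% late), the transition state is early; the per cent of the stretch says where it lies on the way, which is another measure. The path runs in one stage.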